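`Fc1ccc(C(c2ccc(F)cc2)[S@H+:3][SiH2-:2])cc1`

On the left of the drawing, a sulfur, S3, stands next to a carbon that bears two para-fluorophenyl rings and one hydrogen, and S3 also holds the silicon Si2 and the hydrogen H3. Si2 carries two hydrogens of its own beside its bond to S3. The step as drawn is `Fc1ccc(C(c2ccc(F)cc2)[S@H+:3][SiH2-:2])cc1>>Fc1ccc(C(c2ccc(F)cc2)[S:3][SiH3:2])cc1`. The step drawn here, read from left to right, is a shift of a hydrogen from sulfur to silicon in the Lewis adduct of a silylene with a single thiol molecule, the second half of the insertion into the S-H bond, computed in the gas phase.

As a synthetic chemist I start with the charges on the reactant, a single neutral molecule that carries two formal charges on neighbouring atoms: plus on S3 and minus on Si2. Each of these two atoms has three bonds in the drawing. S3 bears three different groups and a lone pair, and the labelled structure gives it a defined handedness, which makes this sulfur a stereocentre. The carbon next to it is no stereocentre, its two aryl rings being identical.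

The product is also a single molecule, a silyl sulfide with no formal charge on any atom. On the product side Si2-H3 is a new bond, and S3-H3 is lost. Si2 now has four bonds, three of them to hydrogen, with the former H3 among those three. S3 has two bonds and carries no hydrogen, and with only two groups on it, this sulfur is no longer a stereocentre.

In this class one molecule becomes another; everything here is at B3LYP-D3(BJ)/def2-SVP in the gas phase, the geometries and harmonic frequencies too; both reaction energies are differences between the reactant and the product, each at its lowest located minimum, product side less reactant side. The electronic reaction energy of this step, -45.1 kcal/mol, becomes -44.0 kcal/mol with zero-point energy: the correction amounts to +1.1 kcal/mol. The correction is a change in zero-point energy, the energy that every vibration keeps even at absolute zero: as many molecules leave as entered, and what changes is how stiff the vibrations are. Taking every class together, over 17,607 computed steps in which one molecule becomes another, none larger than 26 non-hydrogen atoms, the corrections have their median at 0.0 kcal/mol; -0.9 kcal/mol to +1.9 kcal/mol holds four in five; without a class to go by, the rule by the count of molecules gives the estimate: the electronic reaction energy itself, with a margin of 1.9 kcal/mol. Counting this class alone, 141 steps give a median correction of +0.8 kcal/mol, four in five between +0.7 kcal/mol and +1.0 kcal/mol; this step lies over that range. For a further step of the class: add 0.8 kcal/mol to its electronic reaction energy to obtain the one with zero-point energy; margin 0.2 kcal/mol, that range's farthest reach from its median, which covers at least four in five of the counted steps; neither margin says how accurate a reaction energy is at this level: each measures the spread of the correction. Here the rule by the count of molecules leaves -45.1 kcal/mol as it stands, and the calculation gives -44.0 kcal/mol: a gap of 1.1 kcal/mol, inside that rule's margin of 1.9 kcal/mol. The class's rule on this step: -45.1 kcal/mol plus 0.8 kcal/mol gives -44.3 kcal/mol, which lies 0.3 kcal/mol from the computed -44.0 kcal/mol, outside the class's margin of 0.2 kcal/mol; on this step the class's rule is the closer of the two.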